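Which bonds must be made and broken to carry the two molecules of `O=[C:3]=[CH:1]F.Clc1ccccc1[CH:2]=[O:5]>>O=[C:3]1[C@@H:1](F)[C@H:2](c2ccccc2Cl)[O:5]1` into the product, and what stands at each reacting atom?

The step drawn here, read from left to right, is a [2+2] cycloaddition of a ketene with a carbonyl compound to a beta-lactone.

Two bonds form, and none breaks outright. C1-C2 forms, joining the two carbons that carry hydrogen, and C3-O5 forms, joining the central ketene carbon to the aldehyde oxygen. C1-C3, the carbon-carbon double bond of the ketene, drops to a single bond, and C2-O5, the carbonyl double bond of the aldehyde, drops to a single bond.

One side holds two molecules. The first is fluoroketene, where C3 is doubly bonded to a terminal oxygen as well as to C1, and C1 bears one fluorine and one hydrogen. The second is ortho-chlorobenzaldehyde, where C2 is the formyl carbon, bearing one hydrogen and a benzene ring with chlorine on the ring carbon next to the point of attachment.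

The other side holds one molecule, with a ring of four atoms, three carbons and one oxygen, and a carbonyl oxygen outside the ring. In this lactone, C3 is the carbonyl carbon and O5 the ring oxygen. C1 and C2 are stereocentres, each drawn with a defined configuration.

The two levels differ in how the energy is computed, not in the structures: the geometries are those of B3LYP-D3(BJ)/def2-SVP; each reaction energy is taken between the separate, relaxed molecules of the two sides; electronic energies in the gas phase are used throughout. At B3LYP-D3(BJ)/def2-SVP this step's reaction energy is -41.8 kcal/mol; at B3LYP-D3(BJ)/def2-TZVP it is -36.4 kcal/mol: a shift of +5.4 kcal/mol. Among the 383 steps counted for this class, the shift has a median of +6.3 kcal/mol, eight of ten from +5.4 kcal/mol to +7.4 kcal/mol; this step, one of those counted, lies at the lower end of that span. With a further step of this class in hand, add 6.3 kcal/mol to the value at B3LYP-D3(BJ)/def2-SVP, and the result estimates that step's reaction energy at B3LYP-D3(BJ)/def2-TZVP, give or take 1.1 kcal/mol, as far as that span reaches from the median; the margin tells how well the one level can stand in for the other in this class, not how accurate either is. For this step the rule yields -41.8 kcal/mol plus 6.3 kcal/mol, that is -35.5 kcal/mol, where B3LYP-D3(BJ)/def2-TZVP gives -36.4 kcal/mol; the two values lie 0.9 kcal/mol apart, inside the margin. B3LYP-D3(BJ)/def2-TZVP puts this step's reaction energy too high: on the same geometries ωB97M-V/def2-TZVP gives -44.1 kcal/mol.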